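Start with the groups that sit on and next to the reacting atoms in this drawing: `c1cc(C2OCCO2)[n:5][c:9]([N:6]=[N+:7]=[N-:1])c1>>c1cc(C2OCCO2)[n:5]2[n:1][n:7][n:6][c:9]2c1`. As drawn, from left to right, this step is an azide-tetrazole ring closure.

What do you have on the left? You have a pyridine ring whose nitrogen, N5, stands between two ring carbons and carries no substituent. One of those carbons, C9, carries the azide group, a chain of three nitrogens: N6 is bonded to C9, N7 stands in the middle with a formal plus charge, and N1 stands at the end with a formal minus charge. The other carbon next to N5 carries a dioxolane ring, a five-membered ring with two oxygens, attached through the carbon that lies between those oxygens.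

And on the right? You have a neutral bicyclic molecule, a six-membered ring fused to a tetrazole ring. Which bond is new? N5-N1 forms, and no bond breaks. The new five-membered ring runs through N5, N1, N7, N6 and C9, and N5 and C9 are the two atoms that both rings share. The formal charges of the azide group are gone on the product side, and C9-N6 gains double-bond character.

All energies are electronic energies in the gas phase; reaction energies are differences between the reactant and the product, each at its lowest located minimum; only the level of the energy changes: the geometries are those of B3LYP-D3(BJ)/def2-SVP. For this step the calculation gives a reaction energy of 1.7 kcal/mol at B3LYP-D3(BJ)/def2-SVP and of -4.1 kcal/mol at ωB97M-V/def2-TZVP; that is a shift of -5.8 kcal/mol; the two levels give the reaction energy opposite signs. Among the 401 steps counted for this class, the shift has its median at -5.7 kcal/mol; -6.2 kcal/mol to -5.1 kcal/mol holds eight of ten; this step is among those counted and lies inside that span. As to a further step of the class, take 5.7 kcal/mol off the value at B3LYP-D3(BJ)/def2-SVP, and the result estimates its reaction energy at ωB97M-V/def2-TZVP, with a margin of 0.6 kcal/mol, as far as that span reaches from the median; what the margin covers is the shift's spread among the counted steps, not the error of either level. This step by the rule: 1.7 kcal/mol less 5.7 kcal/mol comes to -4.0 kcal/mol; the calculation at ωB97M-V/def2-TZVP has -4.1 kcal/mol; 0.1 kcal/mol apart, inside the margin.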